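`CC(=O)[C:5]1=[CH:4][C@H:7](c2ccccc2)[O:3][C:8](=O)[CH2:6]1`

As drawn, an acetyl group sits on C5, a phenyl group and one hydrogen sit on C7, and C8 carries the ring's carbonyl oxygen: `CC(=O)[C:5]1=[CH:4][C@H:7](c2ccccc2)[O:3][C:8](=O)[CH2:6]1>>CC(=O)[C:5](/[CH:4]=[CH:7]/c1ccccc1)=[CH2:6].O=[C:8]=[O:3]`. The step drawn here, read from left to right, is a retro-hetero-Diels-Alder loss of carbon dioxide from a 3,6-dihydro-2-pyranone to a diene. On the left stands one molecule, a six-membered ring of five carbons and one oxygen, with O3 linking C7 to C8 as a cyclic ester. C5 and C4 share the ring double bond, and C4 bears one hydrogen. C6 is a methylene between C5 and the carbonyl carbon C8. C7 is the one stereocentre as drawn, holding the phenyl group, O3, C4 and hydrogen. On the right stand two molecules. One is carbon dioxide, `O=[C:8]=[O:3]`, made of C8, O3 and the carbonyl oxygen of the ring. The other is the diene `[CH2:6]=[C:5](/[CH:4]=[CH:7]/c1ccccc1)C(C)=O`, an open chain with C6 as its terminal methylene, the acetyl group on C5, and the phenyl group on C7 at the far end. Two bonds break: C6-C8 and C7-O3. No new bond joins atoms that were apart in the reactant. Among the bonds that remain, C6-C5 rises to a double bond, C4-C7 rises to a double bond and O3-C8 rises to a double bond, while C5-C4 drops to a single bond. The C4-C7 double bond on the product side is drawn trans, with the phenyl group and C5 on opposite sides. One set of geometries, optimised at B3LYP-D3(BJ)/def2-SVP, serves both levels; by reaction energy is meant the difference between the separate, relaxed molecules of the two sides; all energies are electronic energies in the gas phase. This step's reaction energy reads 0.9 kcal/mol at B3LYP-D3(BJ)/def2-SVP and -4.9 kcal/mol at B3LYP-D3(BJ)/def2-TZVP; the shift is -5.8 kcal/mol; the two levels give the reaction energy opposite signs. In this class, with 492 steps counted, shifts run from -7.1 kcal/mol to -5.9 kcal/mol in eight cases of ten, with a median of -6.4 kcal/mol; among those counted, this step lies over that span. Given a further step of the class, take 6.4 kcal/mol off the value at B3LYP-D3(BJ)/def2-SVP, and the result estimates that step's reaction energy at B3LYP-D3(BJ)/def2-TZVP, with a margin of 0.7 kcal/mol (how far that span reaches from its median); the margin tells how well the one level can stand in for the other in this class, not how accurate either is. This step by the rule: 0.9 kcal/mol less 6.4 kcal/mol comes to -5.5 kcal/mol, where B3LYP-D3(BJ)/def2-TZVP gives -4.9 kcal/mol; the difference, 0.6 kcal/mol, is inside the margin; a step beyond the span's end nearer the median can still lie inside the margin, which is the span's longer side. On the same geometries the more reliable ωB97M-V/def2-TZVP gives this step a reaction energy of +3.0 kcal/mol. Whether the step is uphill or downhill therefore depends on the level.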